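`C[C:4](C)=[CH:2][CH2:5][O:1][S@@:7](C)=O`

Two bonds are at issue, C4-S7 and C5-O1, in the step `C[C:4](C)=[CH:2][CH2:5][O:1][S@@:7](C)=O>>C[C:4](C)([CH:2]=[CH2:5])[S@:7](C)(=O)=[O:1]`. As drawn, from left to right, this step is a [2,3] rearrangement of an allyl sulfinate to an allyl sulfone. In the reactant, S7 carries a methyl group, a doubly bonded oxygen and O1, and O1 joins it to the methylene carbon C5. C5 stands on C2, which is double-bonded to C4, and C4 bears two methyl groups. C4-S7 forms between that alkene end and the sulfur, and C5-O1 breaks. C2-C5 rises to a double bond, C4-C2 drops to a single bond, and O1-S7 rises to a double bond. The product has C4 bonded to two methyl groups, S7 and C2, with C2 and C5 as a terminal vinyl group; S7 holds a methyl group, C4 and two doubly bonded oxygens. The reacting atoms form a ring of five atoms at the saddle point. As its zero a barrier has the reactant at its lowest located minimum; every structure stays as optimised in the gas phase; a solvent model changes the energy alone; all barriers rest on electronic energies from B3LYP-D3(BJ)/def2-SVP. This step's barrier stands at 29.2 kcal/mol in a conductor-like polarizable continuum model of acetonitrile and at 30.3 kcal/mol in the SMD (solvation model based on density) continuum model of acetonitrile: a change of +1.1 kcal/mol. Looking at all 96 counted steps of this class, this change of model moves the barrier by +0.5 kcal/mol in the median; +0.3 kcal/mol to +0.9 kcal/mol covers eight of ten steps; this step belongs to those counted and lies above that span. For a further step that belongs to this class, its barrier in the conductor-like model of acetonitrile plus 0.5 kcal/mol stands for the one in the SMD model of acetonitrile, in most cases within 0.4 kcal/mol, the span's greatest distance from the median; what the margin covers is the shift's spread among the counted steps, not a model's error; more than half of the median shift is margin here (0.4 kcal/mol of 0.5 kcal/mol): the direction carries to a further step, the size much less so. Worked through for this step, 29.2 kcal/mol plus 0.5 kcal/mol equals 29.7 kcal/mol, and the calculation in the SMD model of acetonitrile has 30.3 kcal/mol; the gap, 0.6 kcal/mol, lies outside the margin; the barrier in the conductor-like model of acetonitrile, left as it is, lies 1.1 kcal/mol from the value computed in the SMD model of acetonitrile.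

How often such an estimate holds was counted on some computed cases of the class; for further cases it may hold less often.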